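I start with the drawing: `Br[C:1]([CH:4]=[CH2:2])=[CH2:6].COC[CH:9]=[S:7]>>COC[C@@H:9]1[CH2:2][CH:4]=[C:1](Br)[CH2:6][S:7]1`. Bromine sits on C1, and C1 is bonded to C4 and C6. C4 carries hydrogen and no other group. C2 and C6 are methylene ends. A methoxymethyl group sits on C9, and S7 carries only its double bond to C9.

As drawn, from left to right, this step is a hetero-Diels-Alder reaction of a diene with a thiocarbonyl compound.

Partner A is `[CH2:2]=[CH:4][C:1](=[CH2:6])Br`, which bears C1, C2, C4 and C6, and partner B is `COC[CH:9]=[S:7]`, which bears S7 and C9.

I fix the bond changes now. Two bonds have to form: C2-C9 and C6-S7. C9-S7 drops to a single bond. C1-C6 and C2-C4 each drop to a single bond, and C4-C1 rises to a double bond. The product ring holds six atoms: S7, C9, C2, C4, C1 and C6.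

Now the transition state. How long are the new contacts there? The optimised structure has 2.27 Å for C2-C9 and 2.61 Å for C6-S7 at the transition state. It is an endo transition state, with the six reacting atoms in a ring.

Which of the two new bonds has come further? I need a measure for that: by bond order is meant the Wiberg bond order in the IAO basis, by charge the IAO charge, at B3LYP-D3(BJ)/def2-SVP. I take the answer plainly: at the transition state, C2-C9 and C6-S7 are about equally far along. The calculation finds a C2-C9 bond order of 0.31 at the transition state and a C6-S7 bond order of 0.28. I check the old double bonds next, and I see a C9-S7 bond order of 1.57 and a C1-C6 bond order of 1.59.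

Where on the path am I? The transition state is early. I note the average as well: the two forming bonds have made 29% of their change in bond order on average at the transition state. Is there an intermediate to look for? I settle that now: the path runs in one stage.

Which partner gives electrons? Partner A has given up 0.11 e of charge at the transition state, and partner B has taken up 0.11 e of charge at the transition state.

Energies come next. The level is ωB97X-D/def2-TZVP//B3LYP-D3(BJ)/def2-SVP in the gas phase, the energies are given in electronic energy with zero-point energy and a barrier is counted from the separated molecules, unless something else is named.

What does it cost to bend each partner into shape? The electronic distortion energy of partner B at B3LYP-D3(BJ)/def2-SVP in the gas phase, 5.0 kcal/mol, is smaller than that of partner A, 12.2 kcal/mol. Against that cost stands an electronic interaction energy of -16.6 kcal/mol between the two distorted partners at the transition state at B3LYP-D3(BJ)/def2-SVP in the gas phase.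

How high is the climb? I get a barrier that comes to 9.9 kcal/mol above the separated molecules, in electronic energy with zero-point energy at ωB97X-D/def2-TZVP//B3LYP-D3(BJ)/def2-SVP in the gas phase.

Where does the step end? It ends with a -41.6 kcal/mol reaction energy between the separate, relaxed molecules of the two sides, in electronic energy with zero-point energy at ωB97X-D/def2-TZVP//B3LYP-D3(BJ)/def2-SVP in the gas phase.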